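`C/[CH:7]=[CH:2]/[CH:9]=[CH:3]/COC/[CH:1]=[CH:4]/C(F)(F)F`

Bonds to make: C7-C4 and C3-C1, as drawn in `C/[CH:7]=[CH:2]/[CH:9]=[CH:3]/COC/[CH:1]=[CH:4]/C(F)(F)F>>C[C@@H:7]1[CH:2]=[CH:9][C@@H:3]2COC[C@H:1]2[C@@H:4]1C(F)(F)F`. C7-C2, C9-C3 and C4-C1 each drops to a single bond, and C2-C9 rises to a double bond. No atom leaves, and both sides hold the same atoms, so this is one molecule turning into an isomer of itself.

Notes on the reactant, `C/[CH:7]=[CH:2]/[CH:9]=[CH:3]/COC/[CH:1]=[CH:4]/C(F)(F)F`. C7 carries the methyl group. The double bonds C7-C2 and C9-C3 stand next to each other, joined through C2-C9. The third double bond is C4-C1, and C4 carries the trifluoromethyl group. A tether of two methylene groups and one oxygen links C3 to C1. C7 and C4 have no such link between them.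

Now the ring closures. C3-C1 closes the ring with the oxygen in it, and C7-C4 closes the all-carbon ring. The product, `C[C@@H:7]1[CH:2]=[CH:9][C@@H:3]2COC[C@H:1]2[C@@H:4]1C(F)(F)F`, holds a six-membered all-carbon ring fused to a five-membered ring with the oxygen in it. C2-C9 is the one double bond left in the drawn product, and C7, C3, C1 and C4 are all stereocentres there.

The step drawn here, read from left to right, is an intramolecular Diels-Alder reaction.

The saddle point on this path has a trans ring fusion. Open for me are the place of the transition state on the path, the height of the barrier and the energy between the two ends of the path.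

Charges are IAO charges and bond orders are Wiberg bond orders in the IAO basis. Unless something else is named, an energy here is an electronic energy at B3LYP-D3(BJ)/def2-SVP in the gas phase, and a barrier is counted from the minimum at the reactant end of the path.

The atom pairs to watch along the path are C7 with C4 and C3 with C1. At 25% of the stretch of the path in which the bonds change the electronic energy at B3LYP-D3(BJ)/def2-SVP in the gas phase is 14.8 kcal/mol above the minimum at the reactant end of the path, with C7-C4 at 2.65 Å (bond order 0.11), C3-C1 at 2.36 Å (0.16).

Where does the transition state lie? The transition state lies at 47% of the stretch of the path in which the bonds change, and judged by how far the bond changes have come, the transition state is early.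

How high is the saddle point? The climb comes out as a barrier in electronic energy above the minimum at the reactant end of the path at B3LYP-D3(BJ)/def2-SVP in the gas phase that comes to 18.2 kcal/mol. Beside it stands a barrier in electronic energy above the minimum at the reactant end of the path at ωB97M-V/def2-TZVP//B3LYP-D3(BJ)/def2-SVP in the gas phase that comes to 22.1 kcal/mol. The path runs in one stage.

How do C7-C4 and C3-C1 stand past the saddle point? At 73% of the stretch of the path in which the bonds change the electronic energy at B3LYP-D3(BJ)/def2-SVP in the gas phase is 5.5 kcal/mol above the minimum at the reactant end of the path, with C7-C4 at 2.15 Å (bond order 0.67), C3-C1 at 1.76 Å (0.80). At 73% of that stretch the path is not yet at its end: the energy there lies 36.3 kcal/mol above the minimum at the product end of the path. The whole step has a reaction energy in electronic energy between the minima at the two ends of the path at B3LYP-D3(BJ)/def2-SVP in the gas phase that comes to -30.8 kcal/mol.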